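The bonds to be made and broken in `C[N+:1](C)([CH2-:4])[CH2:5][CH3:2]>>C[N:1](C)[CH3:4].[CH2:5]=[CH2:2]` are H2-C4, which forms, and H2-C2 and C5-N1, which break. As drawn, from left to right, this step is an alpha',beta elimination of a free ammonium ylide over five centres, the ylide carbon taking the beta hydrogen, giving an alkene and a tertiary amine. The reactant `[CH2-:4][N+:1](C)(C)[CH2:5][CH3:2]` is a single molecule with both formal charges on neighbouring atoms: N1 is positive, and C4, a methylene carbon bonded to it, is negative. N1 also bears two methyl groups and an ethyl group, attached through C5. C2 is the methyl end of that ethyl group, and H2 is one of its three hydrogens. C2-C5 rises to a double bond. The products are `C[N:1](C)[CH3:4]`, the amine, in which C4 is now a methyl group on N1, and `[CH2:5]=[CH2:2]`, ethylene, built from C5 and C2, each now a methylene end. Neither product bears a formal charge. One level throughout, B3LYP-D3(BJ)/def2-SVP, gas phase, geometries and harmonic frequencies included; in this class one molecule passes through the saddle point; each barrier is taken from the reactant at its lowest located minimum. Vibrations keep half a quantum each even at absolute zero: the zero-point energy; its change on the way to the saddle point goes into the barrier. The electronic barrier of this step, 6.7 kcal/mol, becomes 4.7 kcal/mol with zero-point energy: the correction amounts to -2.0 kcal/mol. 35 steps counted for the class: a median correction of -3.2 kcal/mol, four in five between -4.0 kcal/mol and -1.6 kcal/mol; this step's correction lies inside that range. Taking 3.2 kcal/mol off the electronic barrier of each of these steps gave the one with zero-point energy to within 1.6 kcal/mol in at least four cases in five: the margin to keep. Here: 3.5 kcal/mol with the median correction, 4.7 kcal/mol by the calculation: 1.2 kcal/mol apart, inside the margin. On the same geometries the more reliable ωB97M-V/def2-TZVP gives this step an electronic barrier of 16.6 kcal/mol.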